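Bonds made and broken, read off `CC(C)(C)/[CH:6]=[CH:3]/[CH+]/[CH:7]=[CH:9]/C>>CC(C)(C)[C@@H:6]1[C@@H:9](C)[CH+:7]C=[CH:3]1`: C9-C6 forms, and no atom pair comes apart. C9-C7 drops to a single bond. C3-C6 drops to a single bond as well, and the bond from C3 to the unlabelled central carbon of the chain rises to a double bond. I look at the two ends of the chain. C6 carries the tert-butyl group and C9 carries the methyl group. These two carbons become neighbours. The product has a five-membered ring, and I see its positive charge drawn on C7. Both sides carry the same formal charge. The step drawn here, read from left to right, is a 4 pi electrocyclic ring closure of a pentadienyl cation.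

Now I want a number for this step, and one saddle point can carry several. How high is it? Which energy am I quoting, and counted from where? What happens to that number when I keep the geometries and change the level? What happens when I change the medium? I settle the convention now: the level is ωB97M-V/def2-TZVP//B3LYP-D3(BJ)/def2-SVP in the gas phase and the energies are given in electronic energy, unless something else is named; a barrier is counted from the reactant at its lowest located minimum.

With that settled, the calculation gives a barrier in electronic energy above the reactant at its lowest located minimum at ωB97M-V/def2-TZVP//B3LYP-D3(BJ)/def2-SVP in the gas phase that comes to 13.7 kcal/mol. I write that down and leave the structures untouched.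

Now I set the levels beside each other. With the saddle point and the minima on both sides kept as optimised at B3LYP-D3(BJ)/def2-SVP, the barrier in electronic energy above the reactant at its lowest located minimum in the gas phase comes to 17.7 kcal/mol at B3LYP-D3(BJ)/def2-SVP, 18.9 kcal/mol at B3LYP-D3(BJ)/def2-TZVP, 14.4 kcal/mol at M06-2X/6-311+G(d,p), 15.1 kcal/mol at PBE0-D3(BJ)/def2-TZVP and 13.7 kcal/mol at ωB97M-V/def2-TZVP. I want each one measured against the level of the geometry itself, and I take them in turn. Going from B3LYP-D3(BJ)/def2-SVP to B3LYP-D3(BJ)/def2-TZVP//B3LYP-D3(BJ)/def2-SVP, in electronic energy in the gas phase, raises the barrier, counted from the reactant at its lowest located minimum, by 1.2 kcal/mol. Next, going from B3LYP-D3(BJ)/def2-SVP to M06-2X/6-311+G(d,p)//B3LYP-D3(BJ)/def2-SVP, in electronic energy in the gas phase, lowers the barrier, counted from the reactant at its lowest located minimum, by 3.3 kcal/mol. Then, going from B3LYP-D3(BJ)/def2-SVP to PBE0-D3(BJ)/def2-TZVP//B3LYP-D3(BJ)/def2-SVP, in electronic energy in the gas phase, lowers the barrier, counted from the reactant at its lowest located minimum, by 2.6 kcal/mol.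

That leaves the medium, and I have four shifts to read. I start with the two for the solvent of low polarity on my list. Going from the gas phase to a conductor-like polarizable continuum model of toluene at B3LYP-D3(BJ)/def2-SVP, in electronic energy, lowers the barrier, counted from the reactant at its lowest located minimum, by 1.9 kcal/mol. Beside it, going from the gas phase to the SMD (solvation model based on density) continuum model of toluene at B3LYP-D3(BJ)/def2-SVP, in electronic energy, lowers the barrier, counted from the reactant at its lowest located minimum, by 1.7 kcal/mol. I turn to the other solvent. Going from the gas phase to a conductor-like polarizable continuum model of acetonitrile at B3LYP-D3(BJ)/def2-SVP, in electronic energy, lowers the barrier, counted from the reactant at its lowest located minimum, by 3.2 kcal/mol. Beside that, going from the gas phase to the SMD (solvation model based on density) continuum model of acetonitrile at B3LYP-D3(BJ)/def2-SVP, in electronic energy, lowers the barrier, counted from the reactant at its lowest located minimum, by 3.6 kcal/mol.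

One question is left: where does the closure lead? I look at the two ends of the path.

The step has a reaction energy in electronic energy between the minima at the two ends of the path at B3LYP-D3(BJ)/def2-SVP in the gas phase that comes to -5.4 kcal/mol.

The ring closure has a reaction energy in electronic energy between the minima at the two ends of the path at ωB97M-V/def2-TZVP//B3LYP-D3(BJ)/def2-SVP in the gas phase that comes to -10.8 kcal/mol.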